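Let me start with what the forecaster could see. It had the two structures, the bonds that change, the level, the medium and the question asked. It had no number from the calculation at all. I begin where it began, with the drawing.

The step is this: `CC(=O)[C:9]#[N+:6][N-:5]C.CC(=O)[C:3]#[CH:7]>>CC(=O)[c:9]1[n:6][n:5](C)[cH:7][c:3]1C(C)=O`. The step drawn here, read from left to right, is a 1,3-dipolar cycloaddition of a nitrile imine to an alkyne. Partner A is `C[N-:5][N+:6]#[C:9]C(C)=O`, which bears N5, N6 and C9, and partner B is `[CH:7]#[C:3]C(C)=O`, which bears C3 and C7.

I read the atoms off one at a time. The reacting core of partner A is three atoms in a row: C9, N6 and N5. C9 carries an acetyl group. N5 carries a methyl group and the formal negative charge. N6 stands between them with the formal positive charge, joined to C9 by a triple bond. Partner B has a triple bond between C3 and C7. C3 carries an acetyl group. C7 is the end of the alkyne and carries a hydrogen. Two bonds form: C9-C3 and N5-C7. I walk round the product and count C9, N6, N5, C7, C3. That is a ring of five atoms, with an acetyl group on each of the neighbouring carbons C9 and C3, and the methyl group on N5.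

Now I follow the forecaster. The forecaster reasoned that the acetyl group on C3 should make C7 the electrophilic end of the alkyne. The forecaster reasoned that the acetyl group on C9 should drain electron density from that carbon and leave N5 as the more nucleophilic end of the dipole. It concluded that N5 with C7 would be the best pairing. It expected C3 to be only weakly electrophilic. From this the forecaster pictured N5-C7 as the shorter of the two forming bonds at the transition state. C9-C3 would then be the longer one.

The barrier comes next in its reasoning. The forecaster judged the nitrile imine to be a reactive dipole and the acetyl-bearing alkyne to be a good partner. The forecaster reasoned that this pairing should ease the climb above the complex of the two partners. The forecaster reasoned that a mismatch in polarity for these ends would keep that barrier from being very low, but it was mistaken about the mismatch: its own pairing of nucleophilic N5 with electrophilic C7 is a matched one.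

One question would remain: where the transition state should stand on the path. The forecaster expected a large stabilisation of the product ring. The forecaster concluded that the transition state should be central.

Now the calculation, one item at a time.

I start with the height of the step. What follows is enthalpy at ωB97M-V/def2-TZVP on geometries from B3LYP-D3(BJ)/def2-SVP in the gas phase, with each barrier counted from the complex of the two partners, wherever nothing else is named. Level after level on the same structures (the saddle point and the minima on both sides, from B3LYP-D3(BJ)/def2-SVP), the barrier in enthalpy above the complex of the two partners in the gas phase reads 9.1 kcal/mol at B3LYP-D3(BJ)/def2-SVP, 9.2 kcal/mol at B3LYP-D3(BJ)/def2-TZVP, 10.6 kcal/mol at M06-2X/6-31G(d), 11.3 kcal/mol at ωB97X-D/def2-TZVP and 10.1 kcal/mol at ωB97M-V/def2-TZVP. The blind forecast of 12.0 kcal/mol for the barrier in enthalpy above the complex of the two partners at ωB97M-V/def2-TZVP//B3LYP-D3(BJ)/def2-SVP in the gas phase lies 1.9 kcal/mol over the calculated value and counts as a hit.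

Next, the energy of the whole step. It comes with a -108.0 kcal/mol reaction energy in enthalpy between the minima at the two ends of the path at ωB97M-V/def2-TZVP//B3LYP-D3(BJ)/def2-SVP in the gas phase.

What does it cost to bring the partners into the shape of the saddle point? The electronic distortion energy of partner B at B3LYP-D3(BJ)/def2-SVP in the gas phase, 4.3 kcal/mol, is smaller than that of partner A, 9.9 kcal/mol. Opposite those two costs stands an electronic interaction energy of -14.5 kcal/mol between the two distorted partners at the transition state at B3LYP-D3(BJ)/def2-SVP in the gas phase.

Which pair of frontier orbitals lies closer? The gap from the HOMO of partner A to the LUMO of partner B at B3LYP-D3(BJ)/def2-SVP, 4.7 eV, is smaller than the gap from the HOMO of partner B to the LUMO of partner A at B3LYP-D3(BJ)/def2-SVP, 5.9 eV.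

Now the saddle point itself. It has a single imaginary frequency of 318i cm-1. C9-C3 makes up 68% of the stretching of the two forming bonds in the imaginary mode, and N5-C7 makes up 32% of the stretching of the two forming bonds in the imaginary mode.

Then the distances. One new contact comes out with a C9-C3 distance of 2.36 Å at the transition state. The forecast of 2.42 Å for C9-C3 is 0.06 Å longer than the calculated value and counts as a hit. The other new contact has an N5-C7 distance of 2.40 Å. The forecast of 2.20 Å for N5-C7 is 0.20 Å shorter than the calculated value. The finished ring has a C9-C3 distance of 1.44 Å at the product end of the path and an N5-C7 distance of 1.35 Å.

What remains is the electronic side of the saddle point. The charges are IAO charges and the bond orders are of Wiberg's kind, in the IAO basis, at B3LYP-D3(BJ)/def2-SVP. The two new contacts carry a C9-C3 bond order of 0.19 at the transition state and an N5-C7 bond order of 0.19. Within the old frameworks I find an N6-N5 bond order of 1.51, a C9-N6 bond order of 2.03 and a C3-C7 bond order of 2.62.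

I take the path as a whole. Along the path the bonds change in one stage. The forming pair shows a synchronicity of 0.98 at the transition state. C9-C3 and N5-C7 are about equally far along at the transition state. C9-C3 has covered 15% of the way to its product bond order at the transition state, and N5-C7 has covered 14% of the way to its product bond order. On average the two forming bonds stand at 14% of their change in bond order. The blind forecast that the transition state would be central does not hold: the transition state is early.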